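`C[c:3]1[n:4][n:8][cH:10][n:5][n:6]1.C[C:9](C(F)(F)F)=[CH2:7]>>C[C@:3]12[N:4]=[N:8][C@H:10]([N:5]=[N:6]1)[CH2:7][C@:9]2(C)C(F)(F)F`

`C[c:3]1[n:4][n:8][cH:10][n:5][n:6]1.C[C:9](C)=[CH2:7]>>C[C@:3]12[N:4]=[N:8][C@H:10]([N:5]=[N:6]1)[CH2:7][C:9]2(C)C`

The two reactions shown share their class: either one, taken from left to right as drawn, is a Diels-Alder reaction of an azine with an alkene or allene.

The trifluoromethyl member and the methyl member have the same azine on the left-hand side: a six-membered ring of C3, N4, N8, C10, N5 and N6, with a methyl group on C3. Beside it stands an alkene, in which C9 is double-bonded to the methylene end C7. The right-hand side of each reaction is a single bicyclic molecule with bridgeheads C3 and C10, joined by three two-atom bridges: N4 and N8, N6 and N5, C9 and C7. Two bonds form, C3-C9 and C10-C7. No pair of atoms bonded on the left-hand side is unbonded on the right-hand side. C9-C7 drops to a single bond. In the former ring, C3-N4, C3-N6, N5-C10 and N8-C10 drop to single bonds, while N4-N8 and N6-N5 rise to double bonds. The one group that is changed stands on C9. In the trifluoromethyl member, C9 bears a trifluoromethyl group and a methyl group; in the methyl member, it bears two methyl groups. On the left-hand side the changed group sits on the alkene carbon C9, and on the right-hand side it sits on C9 as a ring carbon bonded to C3 and C7: on both sides, directly on an atom whose bonds change.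

Reactants and products keep their gas-phase structures, and the solvent model is applied to these in a single-point calculation; for both members the reaction energy is taken between the separate, relaxed molecules of the two sides, right-hand side less left-hand side; lower means more negative or less positive, and a lower member is named only where the two differ by more than 1.0 kcal/mol; only the medium changes; the reaction energies stay electronic and at B3LYP-D3(BJ)/def2-SVP.

The trifluoromethyl member has a reaction energy of -19.0 kcal/mol in the gas phase, the methyl member one of -19.8 kcal/mol; the two differ by 0.8 kcal/mol: too close to call.

In a conductor-like polarizable continuum model of acetonitrile the reaction energy of the trifluoromethyl member is -18.0 kcal/mol and that of the methyl member -19.3 kcal/mol; the two differ by 1.3 kcal/mol, with the methyl member the lower.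

The methyl member's reaction energy less the trifluoromethyl member's equals the energy of an exchange on paper, in which the methyl member's reaction runs forwards and the trifluoromethyl member's backwards.

The trifluoromethyl member's reaction energy shifts by +1.0 kcal/mol between the gas phase and the conductor-like model of acetonitrile; the methyl member's shifts by +0.5 kcal/mol; that takes the difference from -0.8 kcal/mol to -1.3 kcal/mol: a change of 0.5 kcal/mol.

In this class, where 319 pairs of 277 reactions are counted, the median sizes are 1.5 kcal/mol for the shift of a reaction energy and 0.7 kcal/mol for the change of a difference; in eight pairs out of ten the change stays at 1.3 kcal/mol or less; ranking is possible in the gas phase for 233 pairs: in the conductor-like model of acetonitrile the ranking comes out the same in 207, opposite in none, too close to call in 26; this pair is one of the pairs counted for the class.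

For one more pair from the class, the difference in the gas phase is kept as the estimate in the conductor-like model of acetonitrile, with 1.3 kcal/mol either way covering eight cases out of ten; the lower member stays the lower in 207 of 233 pairs that can be ranked; a difference changes by 0.7 kcal/mol in the median, a reaction energy on its own shifts by 1.5 kcal/mol: at least twice as much; what is measured is the change of medium, not the error of the continuum model.

Carried over unchanged, this pair's difference would be off by 0.5 kcal/mol, within the 1.3 kcal/mol allowed; in the gas phase no lower member can be named, while in the conductor-like model of acetonitrile the methyl member lies lower.

How often such an estimate holds was counted on some computed cases of the class; for further cases it may hold less often.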